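`N#CC/[CH:5]=[S+:8]/[O-:3].CC(=O)[C:6]#[CH:1]`

The question is how high the barrier of this step stands and how that number depends on the way it is counted.

C5 of the sulfine carries a cyanomethyl group and a double bond to S8, and S8 is formally positive and bears the formally negative O3. C6 of the alkyne carries an acetyl group, and C1 is the terminal alkyne carbon with its hydrogen. The reaction as drawn is `N#CC/[CH:5]=[S+:8]/[O-:3].CC(=O)[C:6]#[CH:1]>>CC(=O)[C:6]1=[CH:1][C@@H:5](CC#N)[S:8][O:3]1`. As drawn, from left to right, this step is a 1,3-dipolar cycloaddition of a sulfine (a thiocarbonyl oxide) to an alkyne. Two bonds form, C5-C1 and O3-C6. C5-S8 drops to a single bond, C1-C6 drops from a triple to a double bond, and the product holds a five-membered ring of C6, C1, C5, S8 and O3. The cyanomethyl group stays on C5 and the acetyl group stays on C6.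

The forecaster reasoned that the acetyl group should activate the alkyne and lower the barrier against an unactivated alkyne. The cyano group on the methylene next to C5 should matter little to the barrier. On the reaction energy, the forecaster reasoned that trading two pi bonds for two sigma bonds should be strongly favorable. It argued that the weak sulfur-oxygen single bond in the product should moderate this gain, and it reasoned that the lost allyl-type stabilization of the sulfine should moderate it too. The forecaster expected a clearly downhill reaction of moderated size.

Unless something else is named, an energy here is an electronic energy at ωB97M-V/def2-TZVP on geometries from B3LYP-D3(BJ)/def2-SVP in the gas phase, and a barrier is counted from the separated molecules. For this saddle point the calculation gives a barrier in electronic energy above the separated molecules at ωB97M-V/def2-TZVP//B3LYP-D3(BJ)/def2-SVP in the gas phase that comes to 16.7 kcal/mol. As to the height of that climb, the blind forecast of 17.0 kcal/mol for the barrier in electronic energy above the separated molecules at ωB97M-V/def2-TZVP//B3LYP-D3(BJ)/def2-SVP in the gas phase came out 0.3 kcal/mol too high, which counts as a hit.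

A second count of the same saddle point yields a barrier in electronic energy above the complex of the two partners at ωB97M-V/def2-TZVP//B3LYP-D3(BJ)/def2-SVP in the gas phase that comes to 23.0 kcal/mol. Counted from the complex of the two partners the barrier in electronic energy at B3LYP-D3(BJ)/def2-SVP in the gas phase is 9.1 kcal/mol higher than counted from the separated molecules. One caution: in a basis of this size each partner borrows the other's basis functions once the two are close, which lowers the complex and the transition state by a few kcal/mol against the separated molecules (basis-set superposition).

The level of theory is the next question. With the saddle point and the minima on both sides kept as optimised at B3LYP-D3(BJ)/def2-SVP, the barrier in electronic energy above the separated molecules in the gas phase comes to 5.7 kcal/mol at B3LYP-D3(BJ)/def2-SVP, 5.1 kcal/mol at B3LYP-D3(BJ)/6-31G(d), 12.9 kcal/mol at B3LYP-D3(BJ)/def2-TZVP, 18.6 kcal/mol at ωB97X-D/def2-TZVP and 16.7 kcal/mol at ωB97M-V/def2-TZVP. First in the series of shifts, going from B3LYP-D3(BJ)/def2-SVP to B3LYP-D3(BJ)/6-31G(d)//B3LYP-D3(BJ)/def2-SVP, in electronic energy in the gas phase, moves the barrier, counted from the separated molecules, by 0.6 kcal/mol, which counts as about the same. Second, going from B3LYP-D3(BJ)/def2-SVP to B3LYP-D3(BJ)/def2-TZVP//B3LYP-D3(BJ)/def2-SVP, in electronic energy in the gas phase, raises the barrier, counted from the separated molecules, by 7.2 kcal/mol. Third, going from B3LYP-D3(BJ)/def2-SVP to ωB97X-D/def2-TZVP//B3LYP-D3(BJ)/def2-SVP, in electronic energy in the gas phase, raises the barrier, counted from the separated molecules, by 12.9 kcal/mol.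

Solvent shifts come at the end of this survey, two models for each of two solvents. Going from the gas phase to a conductor-like polarizable continuum model of acetonitrile at B3LYP-D3(BJ)/def2-SVP, in electronic energy, raises the barrier, counted from the separated molecules, by 2.8 kcal/mol, and going from the gas phase to the SMD (solvation model based on density) continuum model of acetonitrile at B3LYP-D3(BJ)/def2-SVP, in electronic energy, raises the barrier, counted from the separated molecules, by 2.1 kcal/mol. Going from the gas phase to a conductor-like polarizable continuum model of toluene at B3LYP-D3(BJ)/def2-SVP, in electronic energy, raises the barrier, counted from the separated molecules, by 1.6 kcal/mol, and going from the gas phase to the SMD (solvation model based on density) continuum model of toluene at B3LYP-D3(BJ)/def2-SVP, in electronic energy, raises the barrier, counted from the separated molecules, by 1.4 kcal/mol.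

Where the step leads is the final question. The step has a -59.2 kcal/mol reaction energy in electronic energy between the separate, relaxed molecules of the two sides at ωB97M-V/def2-TZVP//B3LYP-D3(BJ)/def2-SVP in the gas phase. The blind forecast of -32.0 kcal/mol for the reaction energy in electronic energy between the separate, relaxed molecules of the two sides at ωB97M-V/def2-TZVP//B3LYP-D3(BJ)/def2-SVP in the gas phase came out 27.2 kcal/mol too high. The path has a -52.7 kcal/mol reaction energy in electronic energy between the minima at the two ends of the path at ωB97M-V/def2-TZVP//B3LYP-D3(BJ)/def2-SVP in the gas phase. The path also shows a -63.2 kcal/mol reaction energy in electronic energy between the minima at the two ends of the path at B3LYP-D3(BJ)/def2-SVP in the gas phase.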